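`CC(C)C[C@@:1]1([O:4]C)[N:3]=[N:9]1`

Notes on this one, structures first. The reacting carbon C1 carries two groups outside its ring: a methoxy group, bound through O4, and an isobutyl chain, bound through its methylene end. That methylene sits right next to C1, and the branch carbon with its two methyl groups is the next one along the chain. C1 also bears N3 and N9, and those two nitrogens are joined to each other by a double bond, so C1, N3 and N9 make a three-membered ring. N3 and N9 bear nothing else. C1 has four neighbours and no hydrogen, and no atom carries a formal charge.

The reaction as drawn: `CC(C)C[C@@:1]1([O:4]C)[N:3]=[N:9]1>>CC(C)C[C:1][O:4]C.[N:3]#[N:9]`.

The step drawn here, read from left to right, is a loss of dinitrogen from a diazirine to a carbene.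

One molecule stands on the left, two on the right. Two bonds break, C1-N3 and C1-N9, the two ring bonds at carbon, and no bond forms as drawn. The three-membered ring is gone on the right. N3-N9 is drawn double on the left and triple on the right, where N3 and N9 make up dinitrogen, `N#N`, a molecule of its own. The other product, `C[O:4][C:1]CC(C)C`, is the carbene: C1 now has just two neighbours, O4 and the methylene carbon of the isobutyl chain. O4-C1 is a single line on both sides of the drawing.

B3LYP-D3(BJ)/def2-SVP, gas phase, for energies, geometries and harmonic frequencies alike; in this class one molecule passes through the saddle point, and both barriers count from the reactant at its lowest located minimum. The energy that vibrations keep at absolute zero, the zero-point energy, differs between starting point and saddle point: that difference is added. This reaction's barrier: 28.1 kcal/mol in electronic energy, 26.2 kcal/mol with zero-point energy; the correction is -1.9 kcal/mol. Four in five of 53 counted reactions of the class show a correction from -2.4 kcal/mol to -1.7 kcal/mol, median -2.0 kcal/mol. Among these reactions a correction of -2.0 kcal/mol brought the electronic barrier to the one with zero-point energy, within a margin of 0.4 kcal/mol, in at least four cases in five. Here: 26.1 kcal/mol with the median correction, 26.2 kcal/mol by the calculation: 0.1 kcal/mol apart, inside the margin.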